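`O=[N+]([O-])c1cccc([C@H:8]2[CH:5]=[CH:9][CH2:6][S@@:2](=O)[O:4]2)c1>>O=[N+]([O-])c1cccc(/[CH:8]=[CH:5]/[CH:9]=[CH2:6])c1.O=[S:2]=[O:4]`

`O=[S@@:2]1[CH2:6][CH:9]=[CH:5][C@H:8](C(F)F)[O:4]1>>O=[S:2]=[O:4].FC(F)/[CH:8]=[CH:5]/[CH:9]=[CH2:6]`

The pair shown is made of two reactions of a single class: from left to right as drawn, a retro-hetero-Diels-Alder loss of sulfur dioxide from a sultine to a diene each time.

One group is swapped between the two structures: the 3-nitrophenyl member has a 3-nitrophenyl ring on C8 where the difluoromethyl member has a difluoromethyl group. On the left-hand side of each reaction stands one molecule, the sultine, a ring of six atoms running C8, C5, C9, C6, S2, O4 and back to C8. S2 carries a second oxygen, doubly bonded and outside the ring, and the ring's carbon-carbon double bond lies between C9 and C5. On the right-hand side stand two molecules: the diene, a chain of four carbons from C8 through C5 and C9 to the methylene end C6, and sulfur dioxide, which holds S2, O4 and that second oxygen. In both reactions two bonds break, C6-S2 and C8-O4. The right-hand side has double bonds at C5-C8 and C6-C9 that the left-hand side lacks, and a double bond at O4-S2 where the sultine has a single one; C9-C5 drops to a single bond. The changed group sits directly on C8, an atom whose bonds change, on both sides. In the sultine, C8 holds it beside O4 and C5; in the diene, C8 holds it at the end of the chain, on the C5-C8 double bond. In the 3-nitrophenyl member a ring carbon is attached to C8, and the nitro group stands further off, two ring bonds along from that carbon. In the difluoromethyl member the carbon bearing the two fluorines is attached to C8.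

In the solvent model no structure is relaxed again: reactants and products stand as optimised in the gas phase; a reaction energy is, for both members, the difference between the separate, relaxed molecules of the two sides, left-hand side subtracted from right-hand side; the reaction energies compared are electronic ones, from the single level B3LYP-D3(BJ)/def2-SVP; lower means more negative or less positive, and a lower member is named only where the two differ by more than 1.0 kcal/mol.

In the gas phase the 3-nitrophenyl member shows a reaction energy of 10.4 kcal/mol, the difluoromethyl member one of 15.6 kcal/mol; the difference comes to 5.2 kcal/mol, and the lower value belongs to the 3-nitrophenyl member.

In a conductor-like polarizable continuum model of toluene, 10.3 kcal/mol is computed as the reaction energy of the 3-nitrophenyl member, 15.1 kcal/mol as that of the difluoromethyl member: a difference of 4.8 kcal/mol, and the 3-nitrophenyl member lies lower.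

On paper, the difluoromethyl member's reaction forwards and the 3-nitrophenyl member's backwards add up to an exchange, whose energy is the difluoromethyl member's reaction energy less the 3-nitrophenyl member's.

From the gas phase to the conductor-like model of toluene, -0.1 kcal/mol is the shift of the 3-nitrophenyl member's reaction energy and -0.5 kcal/mol that of the difluoromethyl member's; that takes the difference from +5.2 kcal/mol to +4.8 kcal/mol: a change of 0.4 kcal/mol.

From 221 reactions of this class 240 pairs were formed and counted: a reaction energy shifts by 0.3 kcal/mol in the median, a difference by 0.2 kcal/mol (sizes only); eight in ten differences change by 0.4 kcal/mol at most; of 132 pairs with a lower member in the gas phase, that member is still the lower in the conductor-like model of toluene in 125, the other one in none, and the call is too close in 7; that count includes this pair.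

For one more pair from the class, the difference in the conductor-like model of toluene can be put equal to the one in the gas phase, a rule that is off by 0.4 kcal/mol or less eight times out of ten; of the 132 ranked pairs the ranking survives in 125; for a single reaction energy the median shift is 0.3 kcal/mol, above the difference's 0.2 kcal/mol yet under two times that; the 0.4 kcal/mol reflects how the differences scatter, not how accurate the continuum model is.

Held against that rule, this pair's difference changes by 0.4 kcal/mol, within the rule's 0.4 kcal/mol; and the 3-nitrophenyl member keeps the lower reaction energy from the gas phase to the conductor-like model of toluene.

How often such an estimate holds was counted on some computed cases of the class; for further cases it may hold less often.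

Oxidised sulfur needs a larger basis than def2-SVP. On the same geometries the more reliable ωB97M-V/def2-TZVP gives gas-phase reaction energies of +5.5 kcal/mol for the 3-nitrophenyl member and +8.6 kcal/mol for the difluoromethyl member.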